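Start with what hangs on the reacting carbons. In the furan `Br[c:6]1[cH:5][cH:4][cH:3]o1` the ring carbon C6 carries the bromine and sits next to the ring oxygen; C3, on the other side of that oxygen, carries only hydrogen. In the acrylamide `[CH2:7]=[CH:1]C(=O)NC` the carbon C1 bears the methylamide carbonyl group, and C7 is a plain methylene end. Two bonds form, C6-C1 and C3-C7, so the brominated carbon is joined to the amide-bearing carbon. Inside the old furan, C6-C5 and C4-C3 each drop to a single bond while C5-C4 rises to a double bond, and C1-C7 drops to a single bond. The product is the oxygen-bridged bicycle `CNC(=O)[C@H]1C[C@H]2C=C[C@]1(Br)O2`, reached through an endo transition state in which the reacting atoms form a ring of six.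

The forecaster reasoned that the furan must give up its special ring stabilisation to react, and it thought that this would keep the barrier appreciable. The forecaster argued that bromine and amide would end up close together at the new bond to the brominated carbon, which should push the barrier up further. It reasoned that the compact endo approach would take some of that back. For the reaction energy, the forecaster thought that two new single bonds would be set against a net loss of two double bonds, the lost ring stabilisation and a tight bicyclic frame, so the product should lie only moderately below the starting materials.

A convention comes before any energy: the level is ωB97M-V/def2-TZVP//B3LYP-D3(BJ)/def2-SVP in the gas phase and the energies are given in electronic energy, unless something else is named; a barrier is counted from the separated molecules. For this saddle point the calculation finds a barrier of 16.2 kcal/mol in electronic energy above the separated molecules at ωB97M-V/def2-TZVP//B3LYP-D3(BJ)/def2-SVP in the gas phase. On the height of the climb, the blind forecast of 22.0 kcal/mol for the barrier in electronic energy above the separated molecules at ωB97M-V/def2-TZVP//B3LYP-D3(BJ)/def2-SVP in the gas phase was 5.8 kcal/mol too high. The product side comes out with a reaction energy of -19.2 kcal/mol in electronic energy between the separate, relaxed molecules of the two sides at ωB97M-V/def2-TZVP//B3LYP-D3(BJ)/def2-SVP in the gas phase. The blind forecast of -13.0 kcal/mol for the reaction energy in electronic energy between the separate, relaxed molecules of the two sides at ωB97M-V/def2-TZVP//B3LYP-D3(BJ)/def2-SVP in the gas phase was 6.2 kcal/mol too high.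

That one barrier is a matter of which method evaluates the same geometries: with the saddle point and the minima on both sides kept as optimised at B3LYP-D3(BJ)/def2-SVP, the barrier in electronic energy above the separated molecules in the gas phase comes to 12.2 kcal/mol at B3LYP-D3(BJ)/def2-SVP, 21.7 kcal/mol at B3LYP/6-31G(d), 11.4 kcal/mol at B3LYP-D3(BJ)/6-31G(d), 18.8 kcal/mol at ωB97X-D/def2-TZVP and 16.2 kcal/mol at ωB97M-V/def2-TZVP. Taking the shifts one at a time, set against B3LYP-D3(BJ)/def2-SVP, B3LYP/6-31G(d)//B3LYP-D3(BJ)/def2-SVP raises the barrier, counted from the separated molecules, by 9.5 kcal/mol, both in electronic energy in the gas phase. Next, set against B3LYP-D3(BJ)/def2-SVP, B3LYP-D3(BJ)/6-31G(d)//B3LYP-D3(BJ)/def2-SVP moves the barrier, counted from the separated molecules, by 0.8 kcal/mol, which counts as about the same, both in electronic energy in the gas phase. Finally, set against B3LYP-D3(BJ)/def2-SVP, ωB97X-D/def2-TZVP//B3LYP-D3(BJ)/def2-SVP raises the barrier, counted from the separated molecules, by 6.5 kcal/mol, both in electronic energy in the gas phase.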